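The bonds to make and break, in the step `C/[C:4](=[CH:2]/[C:8](c1ccc(C#N)cc1)=[O:1])[O:6][CH:5]=O>>C[C:4](/[CH:2]=[C:8](/c1ccc(C#N)cc1)[O:1][CH:5]=O)=[O:6]`, are these. O1-C5 forms and O6-C5 breaks.

As drawn, from left to right, this step is a 1,5-shift of an acyl group between the two oxygens of an enol ester of a 1,3-dicarbonyl compound.

Note to self: walk the left side atom by atom. C5 is a formyl carbon, with one hydrogen and a doubly bonded oxygen of its own, and it hangs on O6. O6 sits on C4, and C4 also bears a methyl group. C4 is doubly bonded to C2, which carries one hydrogen. C2 is joined to C8, a ketone carbon: C8 holds O1 as its carbonyl oxygen and bears a phenyl ring with a cyano group para to the point of attachment. As drawn, O6 and C8 stand on the same side of the C2-C4 double bond, with the methyl group on the opposite side.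

Now the right side. O1-C5 forms. O6-C5 breaks. The formyl group has moved from O6 to O1, and its carbon keeps its hydrogen and its own carbonyl oxygen. The chain between the two oxygens changes too. O1-C8 drops to a single bond. C8-C2 rises to a double bond. C2-C4 drops to a single bond. C4-O6 rises to a double bond. My count: one bond forms, one breaks, two go up in order and two go down.

What comes out is again an enol ester, with O1 as the ester oxygen on C8. The ketone carbon is now C4, a methyl ketone with O6 as its carbonyl oxygen. As drawn, C4 and O1 stand on the same side of the C2-C8 double bond, with the cyanophenyl ring on the opposite side.

The two ends are different compounds: on the left the oxygen carrying the formyl group stands on the carbon with the methyl group, and on the right it stands on the carbon with the cyanophenyl ring. At the reacting atoms, then, the substituents to remember are the methyl group on C4, a hydrogen on C2, a hydrogen on C5 and the cyanophenyl ring on C8.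

At B3LYP-D3(BJ)/def2-SVP in the gas phase: electronic energies, counted from the minimum at the reactant end of the path; a bond's progress is the share made of its change in Wiberg bond order between the path's two ends.

This step's barrier is 10.6 kcal/mol and its reaction energy +0.4 kcal/mol.

The saddle point has O1-C5 at 1.68 Å (bond order 0.53) and O6-C5 at 1.69 Å (bond order 0.52).

The 73 steps of its class, computed alike, have a median of 50% for how far the two forming and breaking bonds have come at the saddle point, and eight of ten lie between 49% and 51%; here it is 51% on the mean: this step lies at the upper edge of that span, within a point of its end.

Of these steps the half with a reaction energy of +0.3 kcal/mol or under has its saddle points at a median of 50%, the other half at 51%: within a point of each other: in this class the two halves do not part; this step is of the half with the higher reaction energies.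

Its class beside two others computed alike, in the order of their median reaction energies; each gives that median and the median of how far the bonds have come at the saddle points: 196 steps of the kind a retro-Diels-Alder loss of dinitrogen from the bicyclic adduct of an azine and an alkene: -35.2 kcal/mol, 39%; 342 steps of the kind a [2+2] cycloaddition of a ketene with a carbonyl compound to a beta-lactone: -30.7 kcal/mol, 34%; this step's own class, 73 steps: +0.3 kcal/mol, 50%.

In this step's class the bonds have come within one point of the class's median in eight of ten or more of the steps: so much to allow for on a next step of the class.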